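Let us put the two structures side by side and go through what a forecaster thought on seeing them, with nothing else in hand. The reactant is `N#C[c:8]1[n:9][cH:1][cH:6][nH:4]1`, a five-membered ring with a cyano group on C8. The product is `N#C[C:8]1=[N:9][CH2:1][C-:6]=[NH+:4]1`, drawn with a formal negative charge on C6 and a formal positive charge on N4. The hydrogen H6 moves from one ring carbon to its neighbour. C6-H6 breaks, and C1-H6 forms. The three reacting atoms C1, H6 and C6 make a three-membered ring at the transition state.

The forecaster reasoned that a shift of a hydrogen between two neighbouring carbons should be intrinsically costly. It pictured the hydrogen bridging the carbon-carbon bond, and it expected both partial bonds to be stretched there. The forecaster thought that the product would lie high above the reactant, and it reasoned that this cost should add to the intrinsic one. It expected the cyano group and the delocalized charge of the product to give back a part of that cost. The forecaster concluded that the barrier should be a high one. The forecaster argued that the transition state should look like the product, since it thought the step so costly in energy. It expected a late transition state. It expected the forming bond to H6 to be fairly short and the breaking one to be clearly elongated.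

Now we turn to what the calculation gives, geometry ahead of energy. We start at the reactant end, where the calculation gives a C6-H6 distance of 1.09 Å at the reactant end of the path. At the saddle point it gives lengths of 1.27 Å for C1-H6 and 1.38 Å for C6-H6 at the transition state, and the stationary point carries a single imaginary frequency of 1070i cm-1. Across the ridge, the calculation arrives at a C1-H6 distance of 1.11 Å at the product end of the path. On the course of the path, along the path the bonds change in one stage.

How far has each bond gone at the top? A word on the bookkeeping: the bond orders are of Wiberg's kind, in the IAO basis and the charges are IAO charges. For the two bonds to H6 the calculation gives a C1-H6 bond order of 0.50 at the transition state and a C6-H6 bond order of 0.38. On the average of the pair, the two forming and breaking bonds have made 58% of their change in bond order on average. The ring skeleton responds as well, and the calculation gives a C1-C6 bond order of 1.24 and a C6-N4 bond order of 1.27. What of the charge on the carbon that H6 leaves? The calculation gives -0.10 e on C6 at the reactant end of the path and then -0.25 e on C6 at the transition state.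

Now we need energies, and we fix the convention for them: the level is B3LYP-D3(BJ)/def2-SVP in the gas phase and the energies are given in electronic energy, unless something else is named; a barrier is counted from the minimum at the reactant end of the path. For the height of the saddle point the calculation gives a barrier of 69.6 kcal/mol in electronic energy above the minimum at the reactant end of the path at B3LYP-D3(BJ)/def2-SVP in the gas phase. For the far side of the step it gives a reaction energy of 55.4 kcal/mol in electronic energy between the minima at the two ends of the path at B3LYP-D3(BJ)/def2-SVP in the gas phase. We also ask what other functionals make of the same structure, and on this one geometry the barrier in electronic energy above the minimum at the reactant end of the path in the gas phase comes to 67.6 kcal/mol at M06-2X/def2-TZVP, 65.5 kcal/mol at ωB97M-V/def2-TZVP and 69.6 kcal/mol at B3LYP-D3(BJ)/def2-SVP.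

With that on the board we go through the guesses one by one. On the barrier, the blind forecast of 76.0 kcal/mol for the barrier in electronic energy above the minimum at the reactant end of the path at B3LYP-D3(BJ)/def2-SVP in the gas phase came out 6.4 kcal/mol too high. On the forming bond, the blind forecast of 1.33 Å for C1-H6 at the transition state came out 0.06 Å too long, which counts as a hit. On the breaking bond, the forecast of 1.40 Å for C6-H6 came out 0.02 Å too long, which counts as a hit. On the place of the transition state along the path, the blind forecast that the transition state would be late does not hold: the transition state is central.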